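What becomes of this hydroxy-bearing ring ketone when its ring opens, and what margin should I keep on the barrier of a further step of the same sort?

Let us start from the groups on the reacting atoms in `O=[C:3]1[CH:9]=[CH:1][C@@H:6]1O>>O=[C:3]=[CH:9]/[CH:1]=[CH:6]/O`: C3 bears the ketone oxygen, and its neighbour C6 bears the hydroxy group and one hydrogen. In this step a carbon-carbon bond breaks, two carbon-carbon single bonds become double bonds and a carbon-carbon double bond becomes a single bond; the steps of its class, steps that start from one molecule, taken from a public data set and computed anew, all share this pattern of bonds between the same elements. Membership goes by the changing bonds and by which of them share an atom, not by what else the molecule bears; the largest member has 10 non-hydrogen atoms.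

The reactant is one neutral molecule, a cyclobutenone, whose ring of four carbons runs from C3 through C9 and C1 to C6 and back to C3. C9 and C1 carry one hydrogen each and share the ring double bond. C6 is the one stereocentre of the molecule. Now follow the bonds. C6-C3 breaks and the ring opens. C1-C9 drops to a single bond, while C6-C1 and C3-C9 each rise to a double bond. The product is an open chain with a ketene at one end and an enol at the other: C3 now bears two double bonds, one to its oxygen and one to C9, and the hydroxy group on C6 stands trans to C9 across the new C6-C1 double bond.

The two barriers are taken from the minimum at the reactant end of the path; one level serves throughout, B3LYP-D3(BJ)/def2-SVP in the gas phase, for geometries and harmonic frequencies too; in this class one molecule passes through the saddle point. Vibrations keep half a quantum each even at absolute zero: the zero-point energy; its change on the way to the saddle point goes into the barrier. This step's barrier is 20.1 kcal/mol in electronic energy and 18.6 kcal/mol with zero-point energy: a correction of -1.5 kcal/mol. Among 35 steps of this class the correction runs from -2.1 kcal/mol to -1.2 kcal/mol in four cases of five, with -1.6 kcal/mol as its median; the step told here lies inside that range. To estimate a further step of this class, take 1.6 kcal/mol off its electronic barrier and expect to be within 0.5 kcal/mol, as for at least four in five counted steps. On this step the rule predicts 18.5 kcal/mol, the calculation finds 18.6 kcal/mol, 0.1 kcal/mol away, inside the margin.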